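Question: what do the two molecules of `C[C:4](C)=[S+:8][O-:7].O=C(C(F)(F)F)[C:3]1=[CH:6]CCC1>>C[C:4]1(C)[S:8][O:7][C@@:3]2(C(=O)C(F)(F)F)CCC[C@@H:6]12` become, and which bonds between the labelled atoms are new on the product side?

In `C[C:4](C)=[S+:8][O-:7]`, the reacting carbon C4 carries two methyl groups and is double-bonded to S8, which bears a formal positive charge and is bonded to O7, which bears a formal negative charge. Its partner, `O=C(C(F)(F)F)[C:3]1=[CH:6]CCC1`, is a five-membered carbocycle with the double bond C6-C3. C3 carries a carbonyl group whose carbon bears a trifluoromethyl group, C6 carries one hydrogen, and the other three ring atoms are methylene groups.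

As drawn, from left to right, this step is a 1,3-dipolar cycloaddition of a sulfine (a thiocarbonyl oxide) to an alkene.

The ring that holds the reacting double bond sits under the dipole's middle atom, and the group on that ring's reacting carbon points away from that atom.

The product side is one molecule, `C[C:4]1(C)[S:8][O:7][C@@:3]2(C(=O)C(F)(F)F)CCC[C@@H:6]12`, which holds all the atoms of both reactants. Two bonds form: C4-C6 joins the carbon end of the dipole to the ring carbon with the hydrogen, and O7-C3 joins the oxygen end of the dipole to the ring carbon with the carbonyl group. As drawn, no bond is gone outright. C4-S8 drops to a single bond, and C6-C3 drops to a single bond. The new five-membered ring runs through C4, S8, O7, C3 and C6, and it shares C3 and C6 with the carbocycle, making a fused bicycle. The product has no formal charges on S8 or O7. C3 now carries O7, the carbonyl group, C6 and a methylene group, while C4 carries two methyl groups, S8 and C6. The drawing gives C3 and C6 each a defined configuration.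

The geometries come from B3LYP-D3(BJ)/def2-SVP and stay the same at both levels; a reaction energy is the difference between the separate, relaxed molecules of the two sides; the energies are electronic, in the gas phase.

The reaction energy of this step is -36.8 kcal/mol at B3LYP-D3(BJ)/def2-SVP, -16.8 kcal/mol at B3LYP-D3(BJ)/def2-TZVP: a shift of +20.0 kcal/mol.

For this class (512 counted steps), the median shift is +18.3 kcal/mol and eight of ten fall between +17.3 kcal/mol and +19.8 kcal/mol; not among those counted, this step lies over that span.

As to a further step of the class, its reaction energy at B3LYP-D3(BJ)/def2-SVP plus 18.3 kcal/mol stands for the one at B3LYP-D3(BJ)/def2-TZVP, usually to within 1.5 kcal/mol, that span's farthest reach from its median; such a margin covers the move from one level to the other and says nothing of the error left at the second.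

Worked on this step, -36.8 kcal/mol plus 18.3 kcal/mol makes -18.5 kcal/mol, against -16.8 kcal/mol at B3LYP-D3(BJ)/def2-TZVP, a gap of 1.7 kcal/mol, outside the margin.

How often such an estimate holds was counted on some computed cases of the class; for further cases it may hold less often.

For steps much like this one the more reliable ωB97M-V/def2-TZVP puts the reaction energy about 12 kcal/mol lower than B3LYP-D3(BJ)/def2-TZVP does, which would make it about -29 kcal/mol for this step.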